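Let us start with you standing at the reactant end of the path, where every bond is still as drawn. The molecule is `O=C[O:1][CH:6]1C[CH2:4]1`, a formate ester whose oxygen O1 is attached to a ring of three carbon atoms. C6 is the ring carbon that carries O1, and it also carries the hydrogen H6. C4 is one of the two methylene carbons of the ring, bonded directly to C6.

Now look at the product, `O=C[O+:1]=[C-:6]C[CH3:4]`. What has to happen to get there? Read it off the drawing. C6-H6 breaks. C4-H6 forms, so the hydrogen moves from one carbon to its neighbour. C6-C4 breaks, so the ring opens and C4 ends up as the methyl end of an open chain. O1-C6, drawn single in the reactant, rises to a double bond in the product, with a formal positive charge on O1 and a formal negative charge on C6. The atoms that do the work, C6, C4 and H6, make up a ring of three atoms at the transition state.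

That leaves you with questions. How high is the climb? Where on the path does the transition state lie? What do the three changing bonds look like on the way up, and what do they look like at the far end?

Two conventions, and then we walk. For the energies, barriers are counted from the minimum at the reactant end of the path; unless something else is named they are given in electronic energy, in the gas phase, at B3LYP-D3(BJ)/def2-SVP. For the bonds, bond orders are Wiberg bond orders in the IAO basis and charges are IAO charges.

Take a stop on the way up and keep your eye on H6 between its two carbons, and on the ring bond beside it: at 23% of the stretch of the path in which the bonds change the electronic energy at B3LYP-D3(BJ)/def2-SVP in the gas phase is 56.9 kcal/mol above the minimum at the reactant end of the path, with C4-H6 at 1.55 Å (bond order 0.17), C6-H6 at 1.17 Å (0.74), C6-C4 at 1.85 Å (0.72).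

Where is the top? The calculation places it for you: the transition state lies at 37% of the stretch of the path in which the bonds change. And how do you classify it? Judged by how far the bond changes have come, the transition state is central. Does the path pause anywhere along the way? The path runs in one stage.

How high is that top? The calculation gives a barrier of 64.0 kcal/mol in electronic energy above the minimum at the reactant end of the path at B3LYP-D3(BJ)/def2-SVP in the gas phase. On the same geometries, the second method gives a barrier of 62.7 kcal/mol in electronic energy above the minimum at the reactant end of the path at ωB97M-V/def2-TZVP//B3LYP-D3(BJ)/def2-SVP in the gas phase.

Now go over the top and on to the product end. What is there to look at? Ask yourself where H6 now sits, what remains between it and C6, and what distance separates the two carbons that used to share a ring bond: at 98% of the stretch of the path in which the bonds change the electronic energy at B3LYP-D3(BJ)/def2-SVP in the gas phase is 53.3 kcal/mol above the minimum at the reactant end of the path, with C4-H6 at 1.11 Å (bond order 0.93), C6-H6 at 2.20 Å (0.03), C6-C4 at 2.27 Å (0.11).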